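Notes on one step, to reread later: `COC[C@@H:7]1[C:3](=O)[CH:5]=[C:6]1C(F)(F)F>>COC/[CH:7]=[C:6](/C(F)(F)F)[CH:5]=[C:3]=O`.

The forecaster reasoned that the four-membered ring would be the part to give way, and that the new ketene would gain conjugation with the alkene. It concluded that the step would release energy.

As drawn, from left to right, this step is an electrocyclic ring opening of a cyclobutenone to a vinylketene.

Reading the drawing for myself: the ring holds C3, C5, C6 and C7. C3 carries the carbonyl oxygen, C6 carries the trifluoromethyl group and C7 carries the methoxymethyl group. The ring double bond lies between C5 and C6. C3-C7 breaks. C3-C5 rises to a double bond, C6-C7 rises to a double bond, and C5-C6 drops to a single bond. Both groups stay on their carbons, and the oxygen stays on C3 as the end of the ketene.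

Next question: how high is the climb? The forecaster argued that the trifluoromethyl group on C6 would pull electron density from the alkene. It reasoned that this would slightly disfavour delocalisation into the breaking bond. It expected the barrier to stay near that of an unsubstituted cyclobutenone. The methoxymethyl group on C7 was thought to be a modest donor that should help a little by rotating outward, but that direction is mistaken: the drawn product has the group cis to C5, so it rotates inward. The forecaster concluded with one figure for the barrier from these effects.

Then the shape of the saddle point. The forecaster pictured C3-C7 clearly stretched there, with the reorganisation of the pi bonds partway done. It reasoned that a step releasing energy should have no late transition state, and it judged the transition state to be central.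

Now the calculation. The level is B3LYP-D3(BJ)/def2-SVP in the gas phase and the energies are given in electronic energy with zero-point energy, unless something else is named; a barrier is counted from the reactant at its lowest located minimum. The path runs in one stage.

The climb first, with several methods side by side. One entry is a barrier in electronic energy with zero-point energy above the reactant at its lowest located minimum at ωB97X-D/def2-TZVP//B3LYP-D3(BJ)/def2-SVP in the gas phase that comes to 29.3 kcal/mol. Beside it stands a barrier in electronic energy with zero-point energy above the reactant at its lowest located minimum at ωB97M-V/def2-TZVP//B3LYP-D3(BJ)/def2-SVP in the gas phase that comes to 28.9 kcal/mol. A third entry is a barrier in electronic energy with zero-point energy above the reactant at its lowest located minimum at B3LYP-D3(BJ)/6-31G(d)//B3LYP-D3(BJ)/def2-SVP in the gas phase that comes to 24.6 kcal/mol. Last comes a barrier in electronic energy with zero-point energy above the reactant at its lowest located minimum at B3LYP-D3(BJ)/def2-SVP in the gas phase that comes to 25.5 kcal/mol. The blind forecast of 28.0 kcal/mol for the barrier in electronic energy with zero-point energy above the reactant at its lowest located minimum at B3LYP-D3(BJ)/def2-SVP in the gas phase lies 2.5 kcal/mol over the calculated value.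

For the overall step there is a -7.3 kcal/mol reaction energy in electronic energy with zero-point energy between the separate, relaxed molecules of the two sides at B3LYP-D3(BJ)/def2-SVP in the gas phase. A note on the medium: going from the gas phase to the SMD (solvation model based on density) continuum model of acetonitrile at B3LYP-D3(BJ)/def2-SVP, in electronic energy, raises the barrier, counted from the reactant at its lowest located minimum, by 1.7 kcal/mol.

Now the breaking bond itself. Along the path the optimised structures have C3-C7 at 1.57 Å at the reactant end of the path, then C3-C7 at 2.09 Å at the transition state. The forecast of 2.08 Å for C3-C7 is 0.01 Å shorter than the calculated value and counts as a hit.

A convention for what comes next: the charges are IAO charges and the bond orders are of Wiberg's kind, in the IAO basis. Two of the ring bonds come with C3-C7 with a bond order of 0.43 at the transition state and C5-C6 with a bond order of 1.42. The other two show C3-C5 with a bond order of 1.31 and C6-C7 with a bond order of 1.29. C3-C7 has made 56% of its change in bond order.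

The carbons of the breaking bond are worth a look as well. The carbonyl end has a charge of 0.38 e on C3 at the reactant end of the path, then a charge of 0.40 e on C3 at the transition state. The opposite end has a charge of -0.15 e on C7 at the reactant end of the path, then a charge of -0.23 e on C7 at the transition state.

On the look of the saddle point: the blind forecast that the transition state would be central holds: the transition state is central.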